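`C[S:2]Cc1cccc(Cl)c1.C[CH:4](C)[Cl:7]`

Two bonds are at stake: S2-C4 forms and C4-Cl7 breaks in `C[S:2]Cc1cccc(Cl)c1.C[CH:4](C)[Cl:7]>>C[S@+:2](Cc1cccc(Cl)c1)[CH:4](C)C.[Cl-:7]`. As drawn, from left to right, this step is a bimolecular alkylation of a sulfide by an alkyl halide to a sulfonium salt.

On the left, S2 is a neutral sulfur atom with two carbon neighbours: a methyl group and a methylene group that leads to a six-membered benzene ring. That ring bears a chlorine atom meta to the methylene group, and this ring chlorine stands in neither of the two changing bonds. C4 carries two methyl groups, one hydrogen atom and Cl7. On the right, S2 has three carbon neighbours, namely the methyl group, the methylene group and C4, and it bears a formal positive charge. Cl7 stands alone with a formal negative charge, so the formal charges of the two products balance, just as the two neutral reactants do. The three carbon groups on S2 differ from one another, and the product is drawn with a defined configuration at S2.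

Following these atoms along the path takes a common footing for energies and bonds. The level is B3LYP-D3(BJ)/ma-def2-SVP (with p functions on hydrogen) in a conductor-like polarizable continuum model of acetonitrile and the energies are given in electronic energy, unless something else is named; a barrier is counted from the complex of the two partners; the geometries were optimised in that medium too. Charges are IAO charges and bond orders are Wiberg bond orders in the IAO basis.

What do S2-C4 and C4-Cl7 show close to the beginning of the stretch in which the bonds change? At 2% of the stretch of the path in which the bonds change the electronic energy at B3LYP-D3(BJ)/ma-def2-SVP (with p functions on hydrogen) in a conductor-like polarizable continuum model of acetonitrile is 6.4 kcal/mol above the complex of the two partners, with S2-C4 at 3.11 Å (bond order 0.02), C4-Cl7 at 2.02 Å (0.81).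

Both changing bonds meet at C4. Where on the path does the transition state lie? The transition state comes at 46% of the stretch of the path in which the bonds change. How far have the two bonds changed at that saddle point? The two forming and breaking bonds have made 48% of their change in bond order at the transition state, on average: by that measure (under 40% early, over 60% late) it is central; where it lies on the way, in per cent of the stretch, is another measure. Which of the two has come further there? At the transition state, S2-C4 is less advanced than C4-Cl7.

How high does the saddle point stand? The climb to it comes to a barrier of 17.8 kcal/mol in electronic energy above the complex of the two partners at B3LYP-D3(BJ)/ma-def2-SVP (with p functions on hydrogen) in a conductor-like polarizable continuum model of acetonitrile. Beside that figure stands a barrier of 26.4 kcal/mol in electronic energy above the complex of the two partners at ωB97M-V/def2-TZVP//B3LYP-D3(BJ)/ma-def2-SVP (with p functions on hydrogen) in a conductor-like polarizable continuum model of acetonitrile.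

Do S2-C4 and C4-Cl7 change together, or one after the other? Along the path C4-Cl7 changes before S2-C4. Each bond has its own midpoint: C4-Cl7 is half changed at 36% of the stretch of the path in which the bonds change, and S2-C4 is half changed at 60% of that stretch. Along the path the bonds change in one stage.

Where do S2, C4 and Cl7 stand a short way past the transition state? At 50% of the stretch of the path in which the bonds change the electronic energy at B3LYP-D3(BJ)/ma-def2-SVP (with p functions on hydrogen) in a conductor-like polarizable continuum model of acetonitrile is 17.6 kcal/mol above the complex of the two partners, with S2-C4 at 2.62 Å (bond order 0.33), C4-Cl7 at 2.59 Å (0.29). At 50% of that stretch the path is not yet at its end: the energy there lies 24.8 kcal/mol above the minimum at the product end of the path. The step has a -7.2 kcal/mol reaction energy in electronic energy between the minima at the two ends of the path at B3LYP-D3(BJ)/ma-def2-SVP (with p functions on hydrogen) in a conductor-like polarizable continuum model of acetonitrile.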